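In `CC(C)C[CH2:9][CH2:5][S@@+:4](C)[CH2-:3]>>C[S:4][CH3:3].CC(C)C[CH:9]=[CH2:5]`, the reactant has a positively charged sulfur, S4, drawn with a defined configuration and carrying three carbon groups: a methyl group, the negatively charged methylene C3 and the methylene C5. Next to C5 stands the methylene C9, which bears H9, a second hydrogen and an isobutyl group. As drawn, from left to right, this step is an alpha',beta elimination of a free sulfonium ylide over five centres, the ylide carbon taking the beta hydrogen, giving an alkene and a sulfide. C3 is the atom that receives H9: H9-C3 forms and H9-C9 breaks. C5-S4 breaks as well, and C9-C5 rises to a double bond. C3 now bears three hydrogens, and S4, uncharged, holds two methyl groups in the sulfide `CSC`. In the alkene `[CH2:5]=[CH:9]CC(C)C`, C5 is a methylene end and C9 bears one hydrogen and the isobutyl group. The geometries come from B3LYP-D3(BJ)/def2-SVP; the barriers, electronic energies in the gas phase, count from the reactant at its lowest located minimum. +1.0 kcal/mol: by so much this step's barrier moves from M06-2X/def2-TZVP, 19.2 kcal/mol, to ωB97M-V/def2-TZVP, 20.2 kcal/mol. The 62 steps of its class computed alike show +1.0 kcal/mol in the median for that change, eight of ten between +0.7 kcal/mol and +1.2 kcal/mol: this step lies inside that span. For a next step computed alike expect the barrier at ωB97M-V/def2-TZVP within 0.3 kcal/mol of its barrier at M06-2X/def2-TZVP plus the class's median: among the steps counted the allowance covered eight of ten or more. If nothing is added, this step's barrier at M06-2X/def2-TZVP is 1.0 kcal/mol off the one at ωB97M-V/def2-TZVP; the sum comes to 20.2 kcal/mol with the median, 0.0 kcal/mol away: within the allowance. The 62 steps counted include this step.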